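What happens, bond by bond, when methane adds to this nitrogen chain, and how high is the climb?

Let us take it slowly and read the groups off the drawing, keeping the labels in view: `[CH4:9].[H]/[N:4]=[CH:2]/[N:8]=[C:7]=C>>C=[C:7](/[N:8]=[CH:2]\[NH2:4])[CH3:9]`. On the left stands methane, `[CH4:9]`, where C9 carries nothing but hydrogens, H9 among them. The other partner is `[H]/[N:4]=[CH:2]/[N:8]=[C:7]=C`. In it, N4 bears one hydrogen and a double bond to C2. C2 carries one hydrogen and a single bond to N8. N8 has a double bond to C7, and C7 has a second double bond to a methylene end. C7 carries no hydrogen at all. Note that N4 and C7 sit at opposite ends of the chain, with C2 and N8 between them.

On the right, C7 still bears the methylene end and now also carries C9 as a methyl group, while N4 has become an amino group with two hydrogens. Compare the two sides. Two bonds form, C9-C7 and N4-H9, and one breaks, C9-H9. H9 is the atom that travels, from C9 to N4. Along the chain the drawing shifts as well: N4-C2 drops to a single bond, C2-N8 rises to a double bond, and C7-N8 drops to a single bond. Walk around H9, C9, C7, N8, C2 and N4, and you have the ring of six atoms that the reacting atoms form at the transition state.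

What would one anticipate from these structures alone? The forecaster reasoned that methane would be the worst possible donor for this transfer, since its bond from carbon to hydrogen was strong and unpolarized. The forecaster thought nothing on C9 would support the character developing there as H9 departed, and it expected a barrier above those of comparable additions by alcohols or amines. The forecaster reasoned that the stretching of C9-H9 toward the lone pair on N4 would start the reaction. It expected N4-H9 to be completed only as the hydrogen crossed over, so that C9-H9 would change earlier than N4-H9. The forecaster argued that C9-C7 would form last, since C9 would first need reactive character. The forecaster pictured a path that would run in two stages: hydrogen transfer, then carbon-carbon closure. The single transition state should be central in overall progress.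

Now let us walk the path with the calculation. Two conventions come along. The level is B3LYP-D3(BJ)/def2-SVP in the gas phase and the energies are given in electronic energy, unless something else is named; a barrier is counted from the complex of the two partners. The bond orders are of Wiberg's kind, in the IAO basis.

Keep your eye on three bonds as you go: the new link C9-C7, the new N4-H9 and the old C9-H9. Where do these atoms stand on the way up? 25% into the stretch of the path in which the bonds change, the electronic energy at B3LYP-D3(BJ)/def2-SVP in the gas phase stands at 27.4 kcal/mol above the complex of the two partners; C9-C7 is 2.35 Å long (bond order 0.09), N4-H9 is 1.72 Å long (0.10), C9-H9 is 1.09 Å long (0.82).

Next comes the top of the path. Where does the transition state lie? The transition state lies at 50% of the stretch of the path in which the bonds change. In terms of its place, the blind forecast that the transition state would be central holds: judged by how far the bond changes have come, the transition state is central. And how high is that top? The climb to it comes out as a 40.2 kcal/mol barrier in electronic energy above the complex of the two partners at B3LYP-D3(BJ)/def2-SVP in the gas phase. Right beside it stands a 44.5 kcal/mol barrier in electronic energy above the complex of the two partners at ωB97M-V/def2-TZVP//B3LYP-D3(BJ)/def2-SVP in the gas phase. The blind forecast of 45.0 kcal/mol for the barrier in electronic energy above the complex of the two partners at B3LYP-D3(BJ)/def2-SVP in the gas phase came out 4.8 kcal/mol too high.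

Do the bonds change together or one after the other? For that, take each bond on its own. C9-H9 reaches half of its change at 49% of the stretch of the path in which the bonds change; N4-H9 reaches half of its change at 52% of that stretch; and C9-C7 reaches half of its change at 56% of that stretch. Concerning the sequence, the blind forecast that C9-H9 would change before N4-H9 along the path stays open: the calculation does not settle it. The forecast that the path would run in two stages does not hold: the path has a single stage.

What do the three bonds look like on the other side of the saddle point? 98% into the stretch of the path in which the bonds change, the electronic energy at B3LYP-D3(BJ)/def2-SVP in the gas phase stands at 4.5 kcal/mol below the complex of the two partners; C9-C7 is 1.81 Å long (bond order 0.91), N4-H9 is 1.01 Å long (0.87), C9-H9 is 1.95 Å long (0.02). At 98% of that stretch the path is not yet at its end: the energy there lies 27.2 kcal/mol above the minimum at the product end of the path. The calculation gives a -31.7 kcal/mol reaction energy in electronic energy between the minima at the two ends of the path at B3LYP-D3(BJ)/def2-SVP in the gas phase.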